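`C[C:6]1=[N+:7]([O-:4])CCC1.C/[CH:3]=[CH:8]/CO>>C[C@:6]12CCC[N:7]1[O:4][C@@H:3](C)[C@@H:8]2CO`

`C[C:6]1=[N+:7]([O-:4])CCC1.CO/[CH:8]=[CH:3]/C>>CO[C@@H:8]1[C@@:6]2(C)CCC[N:7]2[O:4][C@H:3]1C`

As drawn, from left to right, either reaction is a 1,3-dipolar cycloaddition of a nitrone to an alkene.

The single change between the two structures is the group on C8 of the alkene: the hydroxymethyl member carries a hydroxymethyl group there, the methoxy member a methoxy group. In the hydroxymethyl member a methylene carbon stands between C8 and the oxygen, and the oxygen ends in a hydrogen; in the methoxy member the oxygen is bonded to C8 directly and ends in a methyl group. C8 is one of the two alkene carbons, and it receives a new bond, so the varied group sits on an atom that gets a bond. The other alkene carbon, C3, bears a methyl group, and the two substituents stand trans across C8-C3 in both members. Both members share the nitrone: a five-membered ring of N7, C6 and three methylene carbons, with a methyl group on C6, a double bond C6-N7, and O4 on N7. N7 carries the positive formal charge and O4 the negative one. C6-C8 forms and O4-C3 forms; no bond breaks. C6-N7 drops to a single bond, and C8-C3 drops to a single bond. Each product is a neutral bicycle: a new five-membered ring of O4, N7, C6, C8 and C3 shares C6-N7 with the ring of the nitrone.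

The zero of both barriers is the separated molecules; the kind of energy and the medium stay the same throughout: electronic energy, in the gas phase; no structure is optimised anew for either level: the geometries are those of B3LYP-D3(BJ)/def2-SVP; which barrier is the lower is said only for gaps over 1.0 kcal/mol. The barriers at B3LYP-D3(BJ)/def2-SVP are 12.7 kcal/mol for the hydroxymethyl member and 18.5 kcal/mol for the methoxy member: the two lie 5.8 kcal/mol apart, and the hydroxymethyl member has the lower barrier. For the hydroxymethyl member the barrier at B3LYP-D3(BJ)/def2-TZVP is 17.8 kcal/mol, for the methoxy member it is 25.0 kcal/mol: the hydroxymethyl member has the lower barrier, by 7.2 kcal/mol. The barriers move by +5.1 kcal/mol for the hydroxymethyl member and by +6.5 kcal/mol for the methoxy member between B3LYP-D3(BJ)/def2-SVP and B3LYP-D3(BJ)/def2-TZVP; the gap between the two, counted as the methoxy member's barrier less the hydroxymethyl member's, changes from +5.8 kcal/mol to +7.2 kcal/mol, by 1.4 kcal/mol. Across 348 counted pairs of 443 reactions in this class, barriers move by 5.6 kcal/mol in the median, gaps by 0.5 kcal/mol, each taken without its sign; in eight of ten pairs the gap moves by 1.0 kcal/mol at most; the order that is called at B3LYP-D3(BJ)/def2-SVP, in 252 pairs, stands at B3LYP-D3(BJ)/def2-TZVP in 223, is turned round in 2 and is too close to call in 27; the class's count takes in this pair too. Where a further pair of the class comes in, take the gap at B3LYP-D3(BJ)/def2-SVP as the estimate of the gap at B3LYP-D3(BJ)/def2-TZVP, usually to within 1.0 kcal/mol; a barrier by itself moves by 5.6 kcal/mol in the median, at least twice as far as a gap (0.5 kcal/mol); how true either level is lies outside these numbers. For this pair the gap's move is 1.4 kcal/mol: beyond the 1.0 kcal/mol that covers eight cases of ten; the hydroxymethyl member has the lower barrier at B3LYP-D3(BJ)/def2-SVP and at B3LYP-D3(BJ)/def2-TZVP alike: the order holds.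

How often such an estimate holds was counted on some computed cases of the class; for further cases it may hold less often.

Each member's transition state is the endo one; the exo paths are not compared here. Endo and exo go by the alkene's methyl group here, and not by the group that is varied.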